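Both substrates are allyl vinyl ethers, and the drawn structures differ at one position. In `c1ccc([C@H:5]([O:9][CH:7]=[CH2:3])[CH:6]=[CH2:2])cc1` a phenyl ring sits on C5; in `CO[C@@H:5]([O:9][CH:7]=[CH2:3])[CH:6]=[CH2:2]` a methoxy group takes its place. C5 is itself a reacting atom. It is bonded to the ether oxygen O9 and to the vinyl carbon C6. In the rearrangement O9-C5 breaks and C3-C2 forms, and the six reacting atoms make a ring, a boat in both cases. With the phenyl ring on C5 the product is `[O:9]=[CH:7][CH2:3][CH2:2]/[CH:6]=[CH:5]/c1ccccc1`. With the methoxy group on C5 the product is `CO/C=C/CCC=O`.

From the structures alone, the forecaster reasoned that the carbon-oxygen bond would break ahead of the carbon-carbon bond forming. It reasoned that C5 should then carry some positive character and O9 some negative character at the transition state. The phenyl ring was expected to spread that positive character only moderately. The lone pair of the methoxy oxygen was expected to feed into C5 more strongly as the bond to O9 stretches. The forecaster thought that part of this help would already be present in the starting acetal, and that this would trim the advantage. It expected the methoxy substrate to have the lower barrier by a clear margin.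

A word on conventions: energies are given in electronic energy at M06-2X/def2-TZVP//B3LYP-D3(BJ)/def2-SVP in the gas phase, unless something else is named, and a barrier is counted from the reactant at its lowest located minimum. At this level of theory, the barrier of the methoxy member lies 1.2 kcal/mol below that of the phenyl member. On the direction: the forecast that the methoxy member would have the lower barrier holds: the barrier for the methoxy member, 35.3 kcal/mol, is lower than that for the phenyl member, 36.5 kcal/mol. On the size: the forecast of 2.0 kcal/mol for the gap by which the methoxy member would lie below the other came out 0.8 kcal/mol too large, which counts as a hit.

Now to the two transition states, where the charges are IAO charges and the bond orders are of Wiberg's kind, in the IAO basis, at B3LYP-D3(BJ)/def2-SVP. The changed group stands on C5. O9-C5 is the bond to ask about at the start. The calculation gives that O9-C5 stands at 63% of its change in bond order at the transition state of the phenyl member, and that O9-C5 stands at 68% of its change in bond order at the transition state of the methoxy member. Within each substrate, at the transition state of the phenyl member, C3-C2 is less advanced than O9-C5, and at the transition state of the methoxy member, C3-C2 is less advanced than O9-C5. For the other end of the ring the calculation finds that the two members are about the same in the share of its change in bond order that C3-C2 has made and the charge on C2, all at the transition state. On the carbon that bears the group, this level gives that the charge on C5 at the transition state of the methoxy member, 0.20 e, is more positive than that at the transition state of the phenyl member, 0.01 e. On the departing oxygen, it gives that the charge on O9 at the transition state of the methoxy member, -0.49 e, is more negative than that at the transition state of the phenyl member, -0.45 e. As for where the step ends, at this level the reaction energy in electronic energy between the separate, relaxed molecules of the two sides at M06-2X/def2-TZVP//B3LYP-D3(BJ)/def2-SVP in the gas phase for the methoxy member, -14.2 kcal/mol, is higher than that for the phenyl member, -18.1 kcal/mol.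

What comes with the lower barrier in this pair? In this pair the lower barrier at M06-2X/def2-TZVP goes with the more positive charge on C5 at the transition state. In this pair the lower barrier goes with the more negative charge on O9 at the transition state. In this pair the lower barrier goes with the higher reaction energy between the separate, relaxed molecules of the two sides.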